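Question: which of the two ways of losing sulfur dioxide from `O=C([C@H]1C=CCS1(=O)=O)C(F)(F)F`, to the E-alkene or to the Z-alkene, has the lower barrier, and what separates their transition states?

Answer. The reactant is a five-membered ring of one sulfur and four carbons. In the labelled structure `O=C(C(F)(F)F)[C@H:2]1[CH:6]=[CH:7][CH2:1][S:9]1(=O)=O`, S9 carries two oxygens and is bonded to both C1 and C2. C2 carries one hydrogen and the trifluoroacetyl group, and it is a stereocentre. C1 is a plain methylene with no group on it. Between them lie C6 and C7, joined by the ring's double bond, with C6 bonded to C2 and C7 bonded to C1. Only one of the two carbons on sulfur carries a substituent.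

On both paths two bonds break, C2-S9 and C1-S9, and sulfur dioxide leaves. C2-C6 rises to a double bond, C7-C1 rises to a double bond, and C6-C7 drops to a single bond. The other product is a conjugated diene whose four carbons run C2, C6, C7, C1, with the trifluoroacetyl group at one end and a methylene end at the other. The E-alkene path runs `O=C(C(F)(F)F)[C@H:2]1[CH:6]=[CH:7][CH2:1][S:9]1(=O)=O>>O=C(C(F)(F)F)/[CH:2]=[CH:6]/[CH:7]=[CH2:1].O=[S:9]=O`. The Z-alkene path runs `O=C(C(F)(F)F)[C@H:2]1[CH:6]=[CH:7][CH2:1][S:9]1(=O)=O>>O=C(C(F)(F)F)/[CH:2]=[CH:6]\[CH:7]=[CH2:1].O=[S:9]=O`. The bond list is thus the same on the two paths, and the fork lies in the geometry of the product. On the E-alkene path the trifluoroacetyl group and C7 stand on opposite sides of C2-C6, and on the Z-alkene path they stand on the same side. In both transition states the carbonyl of the trifluoroacetyl group is s-cis to the forming C2-C6 double bond.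

The forecaster pictured the trifluoroacetyl group swinging outward on the way to the E-alkene and inward on the way to the Z-alkene. It reasoned that the inward turn would carry the group past the hydrogens on C1 and past the leaving sulfur dioxide. It thought that the trifluoromethyl tail would sweep a wide volume there. The outward turn should leave the group in open space, with the carbonyl conjugated to the new double bond. The forecaster argued that an inward carbonyl might gain some electronic stabilisation from the breaking bond. That effect should narrow the gap and should not overturn it. The forecaster expected that the E-alkene path would have the lower barrier, and that the acceptor character of the carbonyl would moderate the gap to the Z-alkene path.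

The level is ωB97M-V/def2-TZVP//B3LYP-D3(BJ)/def2-SVP in the gas phase and the energies are given in electronic energy, unless something else is named; a barrier is counted from the reactant at its lowest located minimum. On the order of the two paths in the calculation, the blind forecast that the E-alkene path would have the lower barrier holds: the barrier in electronic energy above the reactant at its lowest located minimum at ωB97M-V/def2-TZVP//B3LYP-D3(BJ)/def2-SVP in the gas phase on the Z-alkene path, 31.1 kcal/mol, is higher than that on the E-alkene path, 29.1 kcal/mol. The blind forecast of 3.0 kcal/mol for the gap by which the E-alkene path would lie below the other, both barriers taken in electronic energy above the reactant at its lowest located minimum at ωB97M-V/def2-TZVP//B3LYP-D3(BJ)/def2-SVP in the gas phase, came out 1.0 kcal/mol too large, which counts as a hit. The E-alkene path is favoured over the Z-alkene path, of the paths computed. The barrier in electronic energy above the reactant at its lowest located minimum at ωB97M-V/def2-TZVP//B3LYP-D3(BJ)/def2-SVP in the gas phase of the E-alkene path lies 2.0 kcal/mol below that of the Z-alkene path.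

What separates the two transition states? The transition state is central in both paths. By bond order is meant the Wiberg bond order in the IAO basis, at B3LYP-D3(BJ)/def2-SVP. The E-alkene saddle point shows C2-S9 at 2.41 Å and C1-S9 at 2.20 Å at the E-alkene transition state, and C2-S9 has covered 60% of the way to its product bond order. The Z-alkene saddle point shows C2-S9 at 2.49 Å and C1-S9 at 2.22 Å at the Z-alkene transition state, and C2-S9 has covered 66% of the way to its product bond order. Turning to the methylene end, the two paths are about the same in the C1-S9 distance and the share of its change in bond order that C1-S9 has made, all at the transition state. The contrast sits at the carbon bearing the trifluoroacetyl group. C2-S9 at the Z-alkene transition state, 2.49 Å, is longer than that bond at the E-alkene transition state, 2.41 Å, and the share of its change in bond order that C2-S9 has made at the Z-alkene transition state, 66%, is larger than that at the E-alkene transition state, 60%.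

Does the C2-S9 distance at the transition state go along with the barrier?

In this pair the lower barrier in electronic energy above the reactant at its lowest located minimum at ωB97M-V/def2-TZVP//B3LYP-D3(BJ)/def2-SVP in the gas phase goes with the shorter C2-S9 distance at the transition state.

Now the reaction energies. The reaction energy in electronic energy between the separate, relaxed molecules of the two sides at ωB97M-V/def2-TZVP//B3LYP-D3(BJ)/def2-SVP in the gas phase on the E-alkene path, 8.6 kcal/mol, is lower than that on the Z-alkene path, 10.2 kcal/mol. The last comparison concerns the barriers. The barrier in electronic energy above the reactant at its lowest located minimum at B3LYP-D3(BJ)/def2-SVP in the gas phase on the Z-alkene path, 16.4 kcal/mol, is higher than that on the E-alkene path, 15.3 kcal/mol.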